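Start with the two molecules as drawn. The diene `[CH2:8]=[CH:2][C:9](=[CH2:6])Br` carries a bromine on C9, an inner carbon, and its two ends C6 and C8 are plain methylene groups. The alkene partner `CO/[CH:1]=[CH:7]/C=O` has a methoxy group on C1 and an aldehyde group on C7, placed trans across the double bond. Two bonds form, C8-C7 and C6-C1, and the product `CO[C@@H]1CC(Br)=CC[C@H]1C=O` is a six-membered ring with the methoxy and aldehyde groups on neighbouring carbons. The path treated here is the exo one, with six reacting atoms in the ring at the transition state.

From the structures alone, the forecaster reasoned that the aldehyde group would help the alkene react, while the methoxy group on the same double bond should take some of that help away. It thought the bromine on the diene would do nothing for the pairing, and it expected the exo arrangement to add a further cost. The forecaster started from the unsubstituted parent pair and expected a somewhat greater climb than there. For the reaction energy, the forecaster argued that trading pi bonds for sigma bonds should release plenty of energy, and that the adjacent methoxy and aldehyde groups should take a small bite out of it.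

One convention comes ahead of any value: unless something else is named, an energy here is an electronic energy at ωB97M-V/def2-TZVP on geometries from B3LYP-D3(BJ)/def2-SVP in the gas phase, and a barrier is counted from the separated molecules. For the climb to the saddle point the calculation gives a 24.1 kcal/mol barrier in electronic energy above the separated molecules at ωB97M-V/def2-TZVP//B3LYP-D3(BJ)/def2-SVP in the gas phase. On the height of that climb, the blind forecast of 21.5 kcal/mol for the barrier in electronic energy above the separated molecules at ωB97M-V/def2-TZVP//B3LYP-D3(BJ)/def2-SVP in the gas phase came out 2.6 kcal/mol too low. Across the whole step the computed result is a reaction energy in electronic energy between the separate, relaxed molecules of the two sides at ωB97M-V/def2-TZVP//B3LYP-D3(BJ)/def2-SVP in the gas phase that comes to -39.6 kcal/mol. The blind forecast of -37.0 kcal/mol for the reaction energy in electronic energy between the separate, relaxed molecules of the two sides at ωB97M-V/def2-TZVP//B3LYP-D3(BJ)/def2-SVP in the gas phase came out 2.6 kcal/mol too high.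

The same saddle point can also be counted from another zero. When the two partners are allowed to meet beforehand, the optimised structures yield a 26.3 kcal/mol barrier in electronic energy above the complex of the two partners at ωB97M-V/def2-TZVP//B3LYP-D3(BJ)/def2-SVP in the gas phase.

Next comes the choice of method on fixed geometries: with the saddle point and the minima on both sides kept as optimised at B3LYP-D3(BJ)/def2-SVP, the barrier in electronic energy above the separated molecules in the gas phase comes to 17.1 kcal/mol at B3LYP-D3(BJ)/def2-SVP, 16.4 kcal/mol at B3LYP-D3(BJ)/6-31G(d), 18.6 kcal/mol at M06-2X/6-31G(d), 23.0 kcal/mol at M06-2X/def2-TZVP and 24.1 kcal/mol at ωB97M-V/def2-TZVP. Taking one of these against the geometry's own method, set against B3LYP-D3(BJ)/def2-SVP, M06-2X/def2-TZVP//B3LYP-D3(BJ)/def2-SVP raises the barrier, counted from the separated molecules, by 6.0 kcal/mol, both in electronic energy in the gas phase.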